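What exactly is meant by the barrier of this step, when several numbers can be quoted for the same saddle point?

Let us go slowly, and look at the two partners as drawn: `CC/[CH:8]=[N+:5](/C)[CH2-:1].C/[CH:6]=[CH:2]\OC(F)(F)F>>CC[C@@H:8]1[N:5](C)[CH2:1][C@@H:2](OC(F)(F)F)[C@H:6]1C`. On the left, N5 carries a methyl group and stands between C1, a bare methylene end with the formal negative charge, and C8, which bears an ethyl group. In the alkene, C2 carries the trifluoromethoxy group and C6 carries a methyl group. Two bonds form, C8-C6 and C1-C2, and the product holds a five-membered ring with N5 in it.

The step drawn here, read from left to right, is a 1,3-dipolar cycloaddition of an azomethine ylide to an alkene.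

From the structures alone, a forecaster reasoned that the alkene was not activated in the usual sense. The forecaster argued that no strong frontier-orbital match would exist, and that the ylide's own high energy would drive the reaction. The forecaster expected a barrier above that of an electron-poor alkene, but it reasoned that azomethine ylides would react readily. For the far end of the path, the forecaster reasoned that two pi bonds would be traded for two sigma bonds. The forecaster reasoned that the charge-separated ylide would be quenched into a neutral amine. The new ring should cost almost nothing, while the cis neighbours on it should take some energy back.

First the convention: here the level is ωB97M-V/def2-TZVP//B3LYP-D3(BJ)/def2-SVP in the gas phase, energies are told in electronic energy and a barrier is measured from the separated molecules, save where something else is named. The calculation arrives at a barrier that comes to 2.9 kcal/mol in electronic energy above the separated molecules at ωB97M-V/def2-TZVP//B3LYP-D3(BJ)/def2-SVP in the gas phase. The blind forecast of 13.0 kcal/mol for the barrier in electronic energy above the separated molecules at ωB97M-V/def2-TZVP//B3LYP-D3(BJ)/def2-SVP in the gas phase was 10.1 kcal/mol too high.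

Now take the kinds of energy one at a time. Next on the ladder comes a barrier that comes to 5.0 kcal/mol in electronic energy with zero-point energy above the separated molecules at ωB97M-V/def2-TZVP//B3LYP-D3(BJ)/def2-SVP in the gas phase. The enthalpy of activation is the heat content of the transition state minus that of the reactants, with the thermal energy of vibration, rotation and translation included. That kind of energy gives a barrier that comes to 4.2 kcal/mol in enthalpy above the separated molecules at ωB97M-V/def2-TZVP//B3LYP-D3(BJ)/def2-SVP in the gas phase. The harmonic treatment then brings a barrier that comes to 18.8 kcal/mol in free energy (harmonic, 1 atm) above the separated molecules at ωB97M-V/def2-TZVP//B3LYP-D3(BJ)/def2-SVP in the gas phase. Treating the low modes differently brings a barrier that comes to 19.3 kcal/mol in free energy (low modes after Grimme, 1 atm) above the separated molecules at ωB97M-V/def2-TZVP//B3LYP-D3(BJ)/def2-SVP in the gas phase. The other standard state gives a barrier that comes to 16.9 kcal/mol in free energy (harmonic, 1 M) above the separated molecules at ωB97M-V/def2-TZVP//B3LYP-D3(BJ)/def2-SVP in the gas phase. With both changes one reaches a barrier that comes to 17.4 kcal/mol in free energy (low modes after Grimme, 1 M) above the separated molecules at ωB97M-V/def2-TZVP//B3LYP-D3(BJ)/def2-SVP in the gas phase.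

All of these count from the separated molecules. The two partners also form a complex at the reactant end of the path, and that minimum is a starting point of its own. From there the calculation reports a barrier that comes to 7.3 kcal/mol in electronic energy above the complex of the two partners at ωB97M-V/def2-TZVP//B3LYP-D3(BJ)/def2-SVP in the gas phase. The same zero, with the low modes treated as before, yields a barrier that comes to 9.8 kcal/mol in free energy (low modes after Grimme, 1 atm) above the complex of the two partners at ωB97M-V/def2-TZVP//B3LYP-D3(BJ)/def2-SVP in the gas phase. Counted from the complex of the two partners the barrier in electronic energy at B3LYP-D3(BJ)/def2-SVP in the gas phase is 6.9 kcal/mol higher than counted from the separated molecules. The depth of the complex is no sharp number here: in a double-zeta basis close partners borrow each other's basis functions, and that lowers both the complex and the transition state by a few kcal/mol against the separated molecules.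

Last, where the step leads. The path ends with a -67.4 kcal/mol reaction energy in electronic energy between the minima at the two ends of the path at ωB97M-V/def2-TZVP//B3LYP-D3(BJ)/def2-SVP in the gas phase. The geometry calculation has a -60.1 kcal/mol reaction energy in electronic energy between the minima at the two ends of the path at B3LYP-D3(BJ)/def2-SVP in the gas phase. The two sides show a -72.8 kcal/mol reaction energy in electronic energy between the separate, relaxed molecules of the two sides at ωB97M-V/def2-TZVP//B3LYP-D3(BJ)/def2-SVP in the gas phase. The blind forecast of -53.0 kcal/mol for the reaction energy in electronic energy between the separate, relaxed molecules of the two sides at ωB97M-V/def2-TZVP//B3LYP-D3(BJ)/def2-SVP in the gas phase was 19.8 kcal/mol too high.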